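`CCOC(=O)C[N+:6]([B-:2](F)(F)[CH2:4][CH:3]=[CH2:9])=[CH2:7]`

Notes for later. B2 carries two fluorines, a formal negative charge and an allyl group bound through C4, whose other carbons are C3 and the terminal methylene C9. N6, formally positive, is bonded to B2, holds C7 as a doubly bonded methylene, and bears a methylene that leads to an ethyl ester group. Counting along C7, N6, B2, C4, C3 and C9 gives a chain of six atoms, with a methylene end at each terminus.

The step as drawn: `CCOC(=O)C[N+:6]([B-:2](F)(F)[CH2:4][CH:3]=[CH2:9])=[CH2:7]>>CCOC(=O)C[N:6]([B:2](F)F)[CH2:7][CH2:9][CH:3]=[CH2:4]`.

As drawn, from left to right, this step is a transfer of the allyl group from boron to the imine carbon within the adduct of an allylborane with an imine, over a ring of six, giving an aminoborane.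

C9-C7 forms and C4-B2 breaks. C3-C4 rises to a double bond, C9-C3 drops to a single bond, and N6-C7 drops to a single bond. At the transition state the reacting atoms form a ring of six, with a chair shape.

So what is the barrier of this saddle point? How many numbers can be quoted for it, how far apart do they stand from one kind of energy to the next, and where does the step end up?

Here the level is ωB97M-V/def2-TZVP//B3LYP-D3(BJ)/def2-SVP in the gas phase, energies are told in electronic energy and a barrier is measured from the reactant at its lowest located minimum, save where something else is named.

Start from the bare electronic energy: the calculation assigns this step a 7.4 kcal/mol barrier in electronic energy above the reactant at its lowest located minimum at ωB97M-V/def2-TZVP//B3LYP-D3(BJ)/def2-SVP in the gas phase.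

Zero-point energy is the vibrational energy that a molecule retains even in its vibrational ground state. With that term included, the step has a 7.8 kcal/mol barrier in electronic energy with zero-point energy above the reactant at its lowest located minimum at ωB97M-V/def2-TZVP//B3LYP-D3(BJ)/def2-SVP in the gas phase. At B3LYP-D3(BJ)/def2-SVP in the gas phase, electronic energy with zero-point energy in place of electronic energy moves the barrier, counted from the reactant at its lowest located minimum, by 0.4 kcal/mol: the two values count as about the same.

Enthalpy comes next, and the same saddle point stands at a 7.0 kcal/mol barrier in enthalpy above the reactant at its lowest located minimum at ωB97M-V/def2-TZVP//B3LYP-D3(BJ)/def2-SVP in the gas phase. At B3LYP-D3(BJ)/def2-SVP in the gas phase, enthalpy in place of electronic energy moves the barrier, counted from the reactant at its lowest located minimum, by 0.4 kcal/mol: the two values count as about the same.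

Then free energy, where the step carries a 9.5 kcal/mol barrier in free energy (harmonic, 1 atm) above the reactant at its lowest located minimum at ωB97M-V/def2-TZVP//B3LYP-D3(BJ)/def2-SVP in the gas phase. At B3LYP-D3(BJ)/def2-SVP in the gas phase, free energy (harmonic, 1 atm) in place of electronic energy raises the barrier, counted from the reactant at its lowest located minimum, by 2.1 kcal/mol.

The low modes are the next choice to look at, and with them the step has an 8.9 kcal/mol barrier in free energy (low modes after Grimme, 1 atm) above the reactant at its lowest located minimum at ωB97M-V/def2-TZVP//B3LYP-D3(BJ)/def2-SVP in the gas phase. At B3LYP-D3(BJ)/def2-SVP in the gas phase, free energy (low modes after Grimme, 1 atm) in place of electronic energy raises the barrier, counted from the reactant at its lowest located minimum, by 1.5 kcal/mol.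

That leaves the standard state. Here the step has a 9.5 kcal/mol barrier in free energy (harmonic, 1 M) above the reactant at its lowest located minimum at ωB97M-V/def2-TZVP//B3LYP-D3(BJ)/def2-SVP in the gas phase, and with the low modes treated as before it has an 8.9 kcal/mol barrier in free energy (low modes after Grimme, 1 M) above the reactant at its lowest located minimum at ωB97M-V/def2-TZVP//B3LYP-D3(BJ)/def2-SVP in the gas phase.

Where does the step lead? It ends with a reaction energy of -26.7 kcal/mol in electronic energy between the minima at the two ends of the path at ωB97M-V/def2-TZVP//B3LYP-D3(BJ)/def2-SVP in the gas phase. The same path carries a reaction energy of -25.6 kcal/mol in electronic energy between the minima at the two ends of the path at B3LYP-D3(BJ)/def2-SVP in the gas phase.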